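`C=[C:4]=[C:5](O)[CH:6]=O`

Look at the ring of four atoms at the saddle point of this step, C4, C5, C6 and H6, and ask what joins them; here is the reaction as drawn: `C=[C:4]=[C:5](O)[CH:6]=O>>C=[CH:4][C:5](O)=[C:6]=O`. In this step a carbon-hydrogen bond forms, a carbon-hydrogen bond breaks, a carbon-carbon single bond becomes a double bond and a carbon-carbon double bond becomes a single bond; the steps of its class, steps that start from one molecule, taken from a public data set and computed anew, all share this pattern of bonds between the same elements. The sorting looks at the changing bonds and at which of them share an atom, at nothing beyond in the molecule; the members hold up to 8 non-hydrogen atoms.

What is the starting molecule? It is an allene that also carries an aldehyde group. A methylene end is doubly bonded to C4, and C4 is doubly bonded to C5. C4 bears no hydrogen as drawn. C5 carries a hydroxyl group and, through a single bond, C6. C6 is the aldehyde carbon: it bears a doubly bonded oxygen and H6.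

Which bonds change, then? H6 stands on C6 in the reactant and on C4 in the product, two carbons linked through C5. C6-H6 breaks, and C4-H6 forms. C5-C6 rises to a double bond, and C5-C4 drops to a single bond.

And what is new in the product? It is a ketene: C6 now holds one double bond to C5 and one to its oxygen, and C5 bears the hydroxyl group and a vinyl group whose inner carbon, C4, holds H6.

In this class one molecule passes through the saddle point; its barriers here are measured from the minimum at the reactant end of the path, at B3LYP-D3(BJ)/def2-SVP, gas phase, on that level's own geometries and harmonic frequencies. To the electronic barrier is added the change in zero-point energy, the energy that a molecule's vibrations keep even at absolute zero. This step's barrier is 49.6 kcal/mol in electronic energy and 46.2 kcal/mol with zero-point energy: a correction of -3.4 kcal/mol. 194 of this class's steps give a median correction of -4.1 kcal/mol; their middle four fifths span -4.6 kcal/mol to -3.4 kcal/mol; the step told here lies at the upper end of that range. To estimate a further step of this class, take 4.1 kcal/mol off its electronic barrier and expect to be within 0.7 kcal/mol, as for at least four in five counted steps. 49.6 kcal/mol less 4.1 kcal/mol leaves 45.5 kcal/mol; computed: 46.2 kcal/mol; the gap, 0.7 kcal/mol, lies inside the margin.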